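The four-membered ring was the first thing the forecaster thought of on seeing the structures. The step as drawn is `C[N+:4](C)([O-:8])[C@@:1]1(C2OCCO2)CC[CH2:3]1>>C[N:4](C)[OH:8].C1COC([C:1]2=[CH:3]CC2)O1`. As drawn, from left to right, this step is a Cope elimination.

In the reactant, `C[N+:4](C)([O-:8])[C:1]1(C2OCCO2)CC[CH2:3]1`, N4 carries a formal positive charge, two methyl groups and the negatively charged O8. N4 sits on C1, a ring carbon that also bears the dioxolane group, and the ring neighbour C3 bears H3. In this step H3-O8 forms, and H3-C3 and C1-N4 break. C1 and C3 end up joined by a double bond in the four-membered ring of `[CH:3]1=[C:1](C2OCCO2)CC1`, and O8, N4 and H3 leave as `CN(C)O`.

The forecaster reasoned that a double bond inside that ring would push the barrier upward. It also assumed that the dioxolane group would give the new double bond scant help. The forecaster assumed a single transition state with all three bond changes partly advanced. At that point C1-N4 should be strongly stretched, and H3-O8 should still be long. The forecaster judged the transfer of H3 to be roughly midway and the cleavage of C1-N4 to be somewhat advanced, and it concluded that the transition state would be central.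

The optimised saddle point carries a single imaginary frequency of 1113i cm-1. Of the stretching of the three forming and breaking bonds in the imaginary mode, H3-O8 makes up 53%, and of the stretching of the three forming and breaking bonds in the imaginary mode, H3-C3 makes up 47%. Of the stretching of the three forming and breaking bonds in the imaginary mode, C1-N4 makes up 0%.

On the bond to nitrogen, the optimised structures show C1-N4 measuring 1.56 Å at the reactant end of the path and C1-N4 measuring 2.16 Å at the transition state. The forecast of 2.10 Å for C1-N4 is 0.06 Å shorter than the calculated value and counts as a hit. For the bond to oxygen the calculation has H3-O8 measuring 0.98 Å at the product end of the path and H3-O8 measuring 1.26 Å at the transition state. The forecast of 1.25 Å for H3-O8 is 0.01 Å shorter than the calculated value and counts as a hit. The carbon side of the transfer shows H3-C3 measuring 1.10 Å at the reactant end of the path and H3-C3 measuring 1.34 Å at the transition state.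

For the progress of each bond, bond orders are Wiberg bond orders in the IAO basis and charges are IAO charges, at B3LYP-D3(BJ)/def2-SVP. Across the changing bonds the calculation has a bond order of 0.42 for H3-O8 at the transition state, a bond order of 0.46 for H3-C3 and a bond order of 0.35 for C1-N4. The bond order of C1-N4 at the transition state, 0.35, is smaller than that of H3-C3, 0.46. The ring bond between the two carbons shows a bond order of 1.31 for C3-C1 at the transition state. On the oxygen the charges are -0.71 e on O8 at the reactant end of the path and -0.48 e on O8 at the transition state. On the nitrogen they are 0.27 e on N4 at the reactant end of the path and 0.10 e on N4 at the transition state.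

Progress can also be read as a share of the whole change. H3-O8 has covered 50% of the way to its product bond order, and H3-C3 has covered 52% of the way to its product bond order. C1-N4 has covered 61% of the way to its product bond order. At the transition state, H3-C3 and H3-O8 are about equally far along. Along the path the bonds change in one stage. The three forming and breaking bonds have made 54% of their change in bond order on average at the transition state, and the blind forecast that the transition state would be central holds: the saddle point is central.

Energy is the remaining question. Here the level is ωB97M-V/def2-TZVP//B3LYP-D3(BJ)/def2-SVP in the gas phase, energies are told in electronic energy and a barrier is measured from the reactant at its lowest located minimum, save where something else is named. The step as a whole carries a reaction energy of 13.1 kcal/mol in electronic energy between the separate, relaxed molecules of the two sides at ωB97M-V/def2-TZVP//B3LYP-D3(BJ)/def2-SVP in the gas phase. The climb to the saddle point comes next. Level after level on the same structures (the saddle point and the minima on both sides, from B3LYP-D3(BJ)/def2-SVP), the barrier in electronic energy above the reactant at its lowest located minimum in the gas phase reads 21.7 kcal/mol at B3LYP-D3(BJ)/def2-SVP, 23.8 kcal/mol at B3LYP-D3(BJ)/def2-TZVP, 31.7 kcal/mol at M06-2X/def2-TZVP, 22.9 kcal/mol at PBE0-D3(BJ)/def2-SVP and 30.9 kcal/mol at ωB97M-V/def2-TZVP. The blind forecast of 32.0 kcal/mol for the barrier in electronic energy above the reactant at its lowest located minimum at ωB97M-V/def2-TZVP//B3LYP-D3(BJ)/def2-SVP in the gas phase lies 1.1 kcal/mol over the calculated value and counts as a hit.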